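In the drawn reactants, the methoxy compound `CC[B:2](CC)[C@@H:1]1[CH:7]=[CH:6][CH:3]=[C:4]1OC` and the difluoromethyl compound `CC[B:2](CC)[C@H:1]1[CH:7]=[CH:6][CH:3]=[C:4]1C(F)F`, a boron atom B2 bearing two ethyl groups sits on the ring carbon C1, and the varied group sits on the ring carbon C4. Each reactant holds a five-membered carbon ring with two ring double bonds, C7-C6 and C3-C4. C1 is bonded to both C7 and C4. The step shifts B2 along the ring: `CC[B:2](CC)[C@@H:1]1[CH:7]=[CH:6][CH:3]=[C:4]1OC>>CC[B:2](CC)[C@H:7]1[CH:1]=[C:4](OC)[CH:3]=[CH:6]1`. In both reactions, B2-C7 forms and B2-C1 breaks in the same step. Around the ring, C1-C4 rises to a double bond, C6-C3 rises to a double bond, C7-C6 drops to a single bond and C3-C4 drops to a single bond. The products, `CC[B:2](CC)[C@@H:7]1[CH:6]=[CH:3][C:4](OC)=[CH:1]1` and `CC[B:2](CC)[C@H:7]1[CH:6]=[CH:3][C:4](C(F)F)=[CH:1]1`, carry B2 on C7 and the varied group still on C4. C4 shares no bond with B2 on either side of the arrow and is bonded to C1, so each varied group stands next to a reacting atom, on the side of the breaking bond.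

What does exchanging difluoromethyl for methoxy on that carbon do to the barrier? Which bond at the transition state answers to the exchange, the breaking one beside the group or the forming one on the far side of C1? How is charge spread over B2, C1 and C7?

For barriers an energy convention is needed: unless something else is named, an energy here is an electronic energy at ωB97M-V/def2-TZVP on geometries from B3LYP-D3(BJ)/def2-SVP in the gas phase and a barrier is counted from the reactant at its lowest located minimum. Across the pair, going from the difluoromethyl member to the methoxy member lowers the barrier in electronic energy above the reactant at its lowest located minimum at ωB97M-V/def2-TZVP//B3LYP-D3(BJ)/def2-SVP in the gas phase by 3.5 kcal/mol, from 6.1 kcal/mol to 2.6 kcal/mol. Set beside that comparison, the barrier in electronic energy above the reactant at its lowest located minimum at B3LYP-D3(BJ)/def2-SVP in the gas phase for the difluoromethyl member, 7.6 kcal/mol, is higher than that for the methoxy member, 2.9 kcal/mol.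

The transition states come next, and with them charges and the progress of bonds; by bond order is meant the Wiberg bond order in the IAO basis, by charge the IAO charge, at B3LYP-D3(BJ)/def2-SVP. The group stands beside C1. The bond to ask about is B2-C1, the one that breaks. B2-C1 at the transition state of the methoxy member, 1.68 Å, is shorter than that bond at the transition state of the difluoromethyl member, 1.80 Å. B2-C7 now joins it. Within the methoxy member, B2-C7 at the transition state of the methoxy member, 1.84 Å, is longer than B2-C1, 1.68 Å, and at the transition state of the methoxy member, B2-C1 is less advanced than B2-C7. In the difluoromethyl member, B2-C7 at the transition state of the difluoromethyl member, 1.81 Å, and B2-C1, 1.80 Å, are about the same. Placed on the path between reactant and product, the transition state of the methoxy member is early, while the transition state of the difluoromethyl member is central.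

Where does each step end, measured from its reactant? The reaction energy in electronic energy between the reactant and the product, each at its lowest located minimum at ωB97M-V/def2-TZVP//B3LYP-D3(BJ)/def2-SVP in the gas phase for the difluoromethyl member, 1.6 kcal/mol, and that for the methoxy member, 0.6 kcal/mol, are about the same.

Charge remains. At C1, the carbon beside the group, the charge on C1 at the transition state of the methoxy member, -0.25 e, is more negative than that at the transition state of the difluoromethyl member, -0.19 e. At C7, the charge on C7 at the transition state of the difluoromethyl member, -0.18 e, and that at the transition state of the methoxy member, -0.20 e, are about the same. On boron, the charge on B2 at the transition state of the methoxy member, 0.23 e, is more negative than that at the transition state of the difluoromethyl member, 0.29 e. Does the charge on B2 go along with the barrier in this pair? In this pair the lower barrier in electronic energy above the reactant at its lowest located minimum at ωB97M-V/def2-TZVP//B3LYP-D3(BJ)/def2-SVP in the gas phase goes with the less positive charge on B2 at the transition state.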